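The forecaster's first thought would go to the selenium with its oxygen, one carbon away from a double bond. The step as drawn is `C[Se@:3]([CH2:1][C:6](c1ccoc1)=[CH2:4])=[O:7]>>C[Se:3][O:7][CH2:4][C:6](c1ccoc1)=[CH2:1]`. The step drawn here, read from left to right, is a [2,3]-sigmatropic rearrangement of an allylic sulfoxide or selenoxide (the Mislow-Evans type).

Start with the left side of the drawing. Se3 carries a methyl group, the oxygen O7 and the methylene carbon C1. C1 is joined to C6, and C6 bears the furan ring and the double bond to the terminal methylene C4. On the right side the oxygen sits between selenium and C4, and C1 has become the terminal methylene of the new double bond. The furan ring stays on C6, and C6 keeps all its neighbours. The methyl group on selenium is untouched. The changes can be read straight off the drawing: C4-O7 forms and C1-Se3 breaks. C4-C6 drops to a single bond, C6-C1 rises to a double bond, and Se3-O7 drops to a single bond. The reacting atoms C1, Se3, O7, C4 and C6 form a ring of five atoms at the transition state.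

From these structures alone the forecaster reasoned that a shift of this kind should come easily. It reasoned that the carbon-selenium bond should be long and weak. It thought that the selenium-oxygen bond should be strongly polarised, with an oxygen ready to attack. The forecaster assumed that the furan ring would conjugate with the moving double bond. That should trim the barrier a little, in the forecaster's view. The forecaster guessed a figure for the barrier from this reasoning.

The forecaster reasoned that the weak carbon-selenium bond would need only limited stretching until the oxygen could engage the alkene. It expected C1-Se3 to be clearly stretched at the transition state. It expected C4-O7 to be still well beyond its final length. The forecaster judged that a stretched selenium bond set against a still long oxygen contact would make the transition state central.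

For the energies, the level is PBE0-D3(BJ)/def2-TZVP//B3LYP-D3(BJ)/def2-SVP in the gas phase and the energies are given in free energy (low modes after Grimme, 1 M), unless something else is named; a barrier is counted from the minimum at the reactant end of the path. The calculation arrives at a barrier in free energy (low modes after Grimme, 1 M) above the minimum at the reactant end of the path at PBE0-D3(BJ)/def2-TZVP//B3LYP-D3(BJ)/def2-SVP in the gas phase that comes to 14.5 kcal/mol. The blind forecast of 12.0 kcal/mol for the barrier in free energy (low modes after Grimme, 1 M) above the minimum at the reactant end of the path at PBE0-D3(BJ)/def2-TZVP//B3LYP-D3(BJ)/def2-SVP in the gas phase came out 2.5 kcal/mol too low. The step as a whole comes with a -9.3 kcal/mol reaction energy in free energy (low modes after Grimme, 1 M) between the minima at the two ends of the path at PBE0-D3(BJ)/def2-TZVP//B3LYP-D3(BJ)/def2-SVP in the gas phase.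

Next comes the saddle point itself, which shows a single imaginary frequency of 283i cm-1. Along the path the bonds change in one stage. Looking at that motion, of the stretching of the two forming and breaking bonds in the imaginary mode, C4-O7 makes up 74%, and of the stretching of the two forming and breaking bonds in the imaginary mode, C1-Se3 makes up 26%.

Take the oxygen side of the ring. The finished bond has a C4-O7 distance of 1.43 Å at the product end of the path. The optimised saddle point has a C4-O7 distance of 2.10 Å at the transition state. The forecast of 2.10 Å for C4-O7 came out exactly right, which counts as a hit.

Now the selenium side. The starting compound has a C1-Se3 distance of 2.03 Å at the reactant end of the path. The saddle point shows a C1-Se3 distance of 2.48 Å at the transition state. The forecast of 2.35 Å for C1-Se3 came out 0.13 Å too short, which counts as a hit.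

Bond orders and charges come next. The bond orders are of Wiberg's kind, in the IAO basis and the charges are IAO charges, at B3LYP-D3(BJ)/def2-SVP. The two drawn changes appear at the saddle point as C4-O7 with a bond order of 0.34 at the transition state and C1-Se3 with a bond order of 0.43. Along the carbon chain the calculation has C6-C1 with a bond order of 1.36 and C4-C6 with a bond order of 1.46. The link from selenium to oxygen appears as Se3-O7 with a bond order of 1.17.

For the charges, the starting compound and the saddle point go side by side. The selenium atom shows a charge of 1.08 e on Se3 at the reactant end of the path and then a charge of 0.76 e on Se3 at the transition state. The oxygen shows a charge of -0.86 e on O7 at the reactant end of the path and then a charge of -0.72 e on O7 at the transition state. At the two carbon ends the values are a charge of -0.40 e on C1 at the reactant end of the path and then a charge of -0.30 e on C1 at the transition state, and for the other end a charge of -0.28 e on C4 at the reactant end of the path and then a charge of -0.17 e on C4 at the transition state.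

Where along the path does the transition state sit? C4-O7 has covered 33% of the way to its product bond order, and C1-Se3 has covered 46% of the way to its product bond order. On average the two forming and breaking bonds stand at 39% of their change in bond order, with a synchronicity of 0.84 at the transition state. The blind forecast that the transition state would be central does not hold: the transition state is early.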